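`C[N+:6](=[CH2:7])[CH-:10]/[C:8](C)=[C:9](/C#N)[CH3:3]`

What does exchanging the group on C9 do to the barrier of this hydrogen shift, and what differs at the transition state?

The two structures differ in one group: C9 carries a cyano group in one member and a methoxy group in the other. The cyano member is `C=[N+](C)[CH-]/C(C)=C(\C)C#N` and the methoxy member is `C=[N+](C)[CH-]/C(C)=C(\C)OC`. Drawn with labels for the cyano member, the reaction is `C[N+:6](=[CH2:7])[CH-:10]/[C:8](C)=[C:9](/C#N)[CH3:3]>>C[N:6]([CH3:7])/[CH:10]=[C:8](/C)[C:9](C#N)=[CH2:3]`. The methoxy member has the same labels on the same atoms. H3 leaves the methyl carbon C3 and arrives on the methylene carbon C7, bonded to N6: H3-C7 forms and H3-C3 breaks. Along the chain, C3-C9 and C8-C10 rise to double bonds, while C9-C8 and N6-C7 drop to single bonds.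

The exchanged group stands on neither end of the moving hydrogen. It sits next to C3, the atom that loses H3, and C7 lies at the other end of the chain. That leaves three questions open. How high is each barrier? What happens to each of the two bonds to H3 at the transition state? Where does each member end?

Energies are given in electronic energy at ωB97M-V/def2-TZVP//B3LYP-D3(BJ)/def2-SVP in the gas phase and a barrier is counted from the minimum at the reactant end of the path, unless something else is named. In the calculation, from the cyano member to the methoxy member the barrier in electronic energy above the minimum at the reactant end of the path at ωB97M-V/def2-TZVP//B3LYP-D3(BJ)/def2-SVP in the gas phase goes down by 2.8 kcal/mol, from 7.6 kcal/mol to 4.8 kcal/mol.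

Now the transition states, where bond orders are Wiberg bond orders in the IAO basis, at B3LYP-D3(BJ)/def2-SVP. The bond beside the group comes up for inspection at once, and that is H3-C3, the one that breaks. In the optimised structures, H3-C3 at the transition state of the cyano member, 1.30 Å, is longer than that bond at the transition state of the methoxy member, 1.26 Å. Then comes H3-C7, the bond at the other end of the chain: H3-C7 at the transition state of the methoxy member, 1.57 Å, is longer than that bond at the transition state of the cyano member, 1.46 Å. Within each structure, H3-C7 at the transition state of the cyano member, 1.46 Å, is longer than H3-C3, 1.30 Å, and H3-C7 at the transition state of the methoxy member, 1.57 Å, is longer than H3-C3, 1.26 Å.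

How far have the two bonds come in bond order? The mean share of their change in bond order that the two forming and breaking bonds have made at the transition state of the cyano member, 39%, is larger than that at the transition state of the methoxy member, 29%, and the transition state is early in both members. Which of the two is further along in each member? At the transition state of the cyano member, H3-C3 and H3-C7 are about equally far along, and H3-C3 and H3-C7 are about equally far along at the transition state of the methoxy member. How evenly do they change? The synchronicity at the transition state of the cyano member, 0.98, and that at the transition state of the methoxy member, 0.98, are about the same.

Where does each step end? As computed, the reaction energy in electronic energy between the minima at the two ends of the path at ωB97M-V/def2-TZVP//B3LYP-D3(BJ)/def2-SVP in the gas phase for the methoxy member, -30.5 kcal/mol, is lower than that for the cyano member, -19.3 kcal/mol.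

Does the H3-C7 distance at the transition state go along with the barrier?

In this pair the lower barrier in electronic energy above the minimum at the reactant end of the path at ωB97M-V/def2-TZVP//B3LYP-D3(BJ)/def2-SVP in the gas phase goes with the longer H3-C7 distance at the transition state.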